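`Fc1ccccc1[C:7]#[N+:2][S-:9].N#CC[CH:1]=[CH2:6]>>N#CC[C@@H:1]1[S:9][N:2]=[C:7](c2ccccc2F)[CH2:6]1`

`COC(=O)C[C:7]#[N+:2][S-:9].N#CC[CH:1]=[CH2:6]>>COC(=O)C[C:7]1=[N:2][S:9][C@@H:1](CC#N)[CH2:6]1`

The pair shown is made of two reactions of a single class: from left to right as drawn, a 1,3-dipolar cycloaddition of a nitrile sulfide to an alkene each time.

The single change between the two structures is the group on C7: a 2-fluorophenyl group in the 2-fluorophenyl member, a (methoxycarbonyl)methyl group in the (methoxycarbonyl)methyl member. In the 2-fluorophenyl group, a ring carbon is bonded to C7 and the fluorine stands on the neighbouring ring carbon. In the (methoxycarbonyl)methyl group, a methylene carbon stands between C7 and the ester group.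

On the left-hand side of each reaction stand two separate molecules. One is the nitrile sulfide, a chain of C7, N2 and S9 with a triple bond C7-N2, a positive formal charge on N2 and a negative one on S9. The other is the alkene, with a double bond C6-C1 and a cyanomethyl group on C1. On the right-hand side stands one molecule with a five-membered ring. The ring runs S9, N2, C7, C6, C1 and back to S9.

The right-hand side has two bonds that the left-hand side lacks: C7-C6 and S9-C1. No pair of bonded atoms comes apart. C7-N2 drops to a double bond, and C6-C1 drops to a single bond. The formal charges on N2 and S9 are gone.

On both sides the changed group sits directly on C7, an atom whose bonds change.

Which member has the lower, that is the more negative, reaction energy is said only for differences above 1.0 kcal/mol; a reaction energy is, for both members, the difference between the separate, relaxed molecules of the two sides, left-hand side subtracted from right-hand side; the same structures, those optimised in the gas phase, are used in both media; only the medium changes; the reaction energies stay electronic and at B3LYP-D3(BJ)/def2-SVP.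

The reaction energies in the gas phase are -46.3 kcal/mol (the 2-fluorophenyl member) and -50.9 kcal/mol (the (methoxycarbonyl)methyl member), so that the (methoxycarbonyl)methyl member lies 4.6 kcal/mol lower.

The 2-fluorophenyl member has a reaction energy of -45.3 kcal/mol in a conductor-like polarizable continuum model of toluene, the (methoxycarbonyl)methyl member one of -48.9 kcal/mol: the (methoxycarbonyl)methyl member is lower in reaction energy by 3.6 kcal/mol.

The difference, the (methoxycarbonyl)methyl member's reaction energy less the 2-fluorophenyl member's, is what a formal exchange would cost or give: the (methoxycarbonyl)methyl member's reaction forwards together with the 2-fluorophenyl member's backwards.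

Putting the conductor-like model of toluene in place of the gas phase shifts the 2-fluorophenyl member's reaction energy by +1.0 kcal/mol and the (methoxycarbonyl)methyl member's by +2.0 kcal/mol; the difference reads -4.6 kcal/mol in the gas phase and -3.6 kcal/mol in the conductor-like model of toluene and so changes by 1.0 kcal/mol.

For 1,131 pairs from 621 reactions of the class, a reaction energy shifts by 1.4 kcal/mol in the median, a difference by 0.4 kcal/mol (sizes only); eight in ten differences change by 0.8 kcal/mol at most; ranking is possible in the gas phase for 879 pairs: in the conductor-like model of toluene the ranking comes out the same in 854, opposite in 1, too close to call in 24; this pair is part of that count.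

If a further pair from the class is to be judged, take the difference in the conductor-like model of toluene to be its value in the gas phase: within 0.8 kcal/mol of that value eight times out of ten; the lower member stays the lower in 854 of 879 pairs that can be ranked; single reaction energies are shifted at least twice as much, 1.4 kcal/mol against 0.4 kcal/mol in the median; whether the continuum model is right in itself, these counts do not say.

Carried over unchanged, this pair's difference would be off by 1.0 kcal/mol, outside the 0.8 kcal/mol allowed; the ranking is the same both times: the (methoxycarbonyl)methyl member lies lower in the gas phase and in the conductor-like model of toluene.

How often such an estimate holds was counted on some computed cases of the class; for further cases it may hold less often.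

With the geometries unchanged, a better level, ωB97M-V/def2-TZVP, gives gas-phase reaction energies of -53.8 kcal/mol for the 2-fluorophenyl member and -56.6 kcal/mol for the (methoxycarbonyl)methyl member.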